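`CC(=O)OC[C@@:3]1(C(F)(F)F)[CH2:2][C:1](=O)[O:9]1`

C3, a ring carbon of the reactant, carries a trifluoromethyl group and an acetoxymethyl arm, and right next to it stands C2, a ring methylene. The reaction as drawn is `CC(=O)OC[C@@:3]1(C(F)(F)F)[CH2:2][C:1](=O)[O:9]1>>CC(=O)OC[C:3](C(F)(F)F)=[CH2:2].O=[C:1]=[O:9]`. As drawn, from left to right, this step is a loss of carbon dioxide from a beta-lactone ([2+2] cycloreversion to an alkene).

On the left stands a single molecule, `CC(=O)OC[C@@]1(C(F)(F)F)CC(=O)O1`. It holds one ring of four atoms, three carbons and one oxygen, and its side chain ends in an acetate ester. On the right stand two molecules: `C=C(COC(C)=O)C(F)(F)F`, an alkene with a methylene end that still carries the acetate ester, and `O=C=O`, carbon dioxide.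

Two bonds of the ring are gone on the product side. C3-O9 breaks, which takes the ring oxygen off the carbon bearing the trifluoromethyl group. C2-C1 breaks, which takes the carbonyl carbon off the ring methylene. No two atoms that stand apart on the left are joined on the right. The new feature of the alkene is C2-C3, which rises to a double bond. O9-C1 rises to a double bond as well, and C1, which already bears the carbonyl oxygen, ends up as the centre of carbon dioxide. C3 is the one stereocentre of the reactant as drawn; as an alkene carbon in the product it is a stereocentre no longer.

In this class one molecule becomes two; a reaction energy here is the product side's energy less the reactant side's, taken between the separate, relaxed molecules of the two sides; geometries, harmonic frequencies and energies are all computed at B3LYP-D3(BJ)/def2-SVP in the gas phase; 298.15 K, every species an ideal gas at 1 atm. This step's reaction energy is -8.1 kcal/mol in electronic energy and -22.4 kcal/mol in free energy: a correction of -14.3 kcal/mol. By itself the entropy term is -12.7 kcal/mol: each of the two products has translation and rotation of its own, where the one reactant had a single share; the remaining -1.6 kcal/mol of the correction comes from zero-point energy and thermal enthalpy. Whatever the class, over 8,144 computed steps in which one molecule becomes two, the largest with 24 non-hydrogen atoms, the corrections have their median at -15.1 kcal/mol; -17.1 kcal/mol to -13.3 kcal/mol holds four in five; so a step of no known class is estimated by its electronic reaction energy less 15.1 kcal/mol, with 2.0 kcal/mol as the margin. That margin comes from the steps counted, most of which lose a small molecule, and does not hold for every class: many steps that split a molecule take off about 18 kcal/mol. In this class by itself 172 steps are counted: a median correction of -13.4 kcal/mol, with four in five from -14.3 kcal/mol to -13.1 kcal/mol; this step's own correction lies at the lower end of that range. To estimate the reaction energy in free energy of a further step of this class, take 13.4 kcal/mol off its electronic reaction energy and allow 0.9 kcal/mol, as far as that range reaches from the median; such a margin covers the correction alone and says nothing of how accurate either reaction energy is. For this step the coarser estimate is -23.2 kcal/mol, the computed value -22.4 kcal/mol: 0.8 kcal/mol away, inside the coarser rule's margin of 2.0 kcal/mol. With the class's median instead, -8.1 kcal/mol less 13.4 kcal/mol makes -21.5 kcal/mol, 0.9 kcal/mol away from the computed -22.4 kcal/mol, inside the class's margin of 0.9 kcal/mol; of the two the rule by the count of molecules lands nearer.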